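I start at the reactant end, with every bond still as drawn. The molecule is `OC[C:8]#[C:2][C@@H:7]1[NH:3][CH2:9]1`. I read it atom by atom. C7, N3 and C9 make a ring of three atoms. C7 carries the alkyne carbon C2. C2 is triply bonded to C8. C8 carries the hydroxymethyl group.

Now the product, `OC[C:8]1=[C:2]=[CH:7][NH:3][CH2:9]1`. Here C8, C2, C7, N3 and C9 make a ring of five atoms. I compare the two drawings. C9 is still bonded to N3. C9 is now bonded to C8, and its link to C7 is gone. I commit to that list. C8-C9 forms. C7-C9 breaks. C8-C2 drops to a double bond. C2-C7 rises to a double bond. The whole change is `OC[C:8]#[C:2][C@@H:7]1[NH:3][CH2:9]1>>OC[C:8]1=[C:2]=[CH:7][NH:3][CH2:9]1`.

Which atoms take part at the transition state? C9, C7, C2 and C8. C9 leaves one end of this chain and arrives at the other end. The reacting atoms form a ring of four atoms there.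

My questions are these. How high is the barrier? Where on the path does the transition state lie? Do the bonds change in one go or in separate stages? How long are the two bonds of C9 at the top?

I need conventions for what comes next. For the energies, barriers are counted from the minimum at the reactant end of the path; unless something else is named they are given in electronic energy, in the gas phase, at B3LYP-D3(BJ)/def2-SVP. For the bonds, charges are IAO charges and bond orders are Wiberg bond orders in the IAO basis.

I begin the walk near the start of the stretch. I watch C9 and its two partners, C7 and C8. In the calculation, 4% into the stretch of the path in which the bonds change, the electronic energy at B3LYP-D3(BJ)/def2-SVP in the gas phase stands at 56.7 kcal/mol above the minimum at the reactant end of the path; C8-C9 is 2.37 Å long (bond order 0.05), C7-C9 is 1.55 Å long (0.84).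

I move on along the path. I want the top. As for its place, the transition state comes at 52% of the stretch of the path in which the bonds change. I go straight to that point and look again at the same two distances around C9. There, 52% into the stretch of the path in which the bonds change, the electronic energy at B3LYP-D3(BJ)/def2-SVP in the gas phase stands at 71.2 kcal/mol above the minimum at the reactant end of the path; C8-C9 is 1.96 Å long (bond order 0.42), C7-C9 is 1.80 Å long (0.40).

What kind of transition state is this? The computed answer is that judged by how far the bond changes have come, the transition state is central.

Next the question of stages. On this the path is clear: along the path the bonds change in one stage.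

I also want a marker for each of the two bonds of C9 on its own. For the new bond, C8-C9 is half changed at 58% of the stretch of the path in which the bonds change. For the old bond, C7-C9 is half changed at 45% of that stretch.

That leaves the height. The step has a 71.2 kcal/mol barrier in electronic energy above the minimum at the reactant end of the path at B3LYP-D3(BJ)/def2-SVP in the gas phase. On the same geometries, the second method gives a 68.8 kcal/mol barrier in electronic energy above the minimum at the reactant end of the path at ωB97M-V/def2-TZVP//B3LYP-D3(BJ)/def2-SVP in the gas phase.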